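`C/[CH:1]=[CH:5]/[CH-:6][N+:9]#[C:2]c1ccc([N+](=O)[O-])cc1>>C[C@@H:1]1[CH:5]=[CH:6][N:9]=[C:2]1c1ccc([N+](=O)[O-])cc1`

`Cc1ccc([C:2]#[N+:9][CH-:6]/[CH:5]=[CH:1]/C)cc1>>Cc1ccc([C:2]2=[N:9][CH:6]=[CH:5][C@@H:1]2C)cc1`

The two reactions drawn here belong to one class: read from left to right, each is a 1,5-electrocyclisation of a C-vinyl nitrile ylide.

The 4-nitrophenyl member and the 4-methylphenyl member share one reacting chain of five atoms: C1, C5, C6, N9 and C2. C1 carries a methyl group and is joined by a double bond to C5. C5 is bonded to C6, which bears the formal negative charge. C6 is bonded to N9, which bears the formal positive charge, and N9 is joined by a triple bond to C2. Each reactant is a nitrile ylide with a vinyl unit on C6 and a methyl group at the end of that unit. The two ends of the chain, C1 and C2, become bonded: C2-C1 forms, and it is the one new bond as drawn. The drawing shows no bond breaking outright. C5-C1 drops to a single bond and C6-C5 rises to a double bond. C2-N9 is drawn as a triple bond in each reactant and as a double bond in each product. The one group that is changed is the aryl group on C2, an atom that gains a bond: 4-nitrophenyl in one member, 4-methylphenyl in the other. The nitro or methyl group stands at the para position of that benzene ring, further off from the reacting atoms. Each product is a five-membered ring of C1, C5, C6, N9 and C2, with the aryl group on C2. C1, bearing the methyl group and one hydrogen, is the saturated ring atom and a stereocentre.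

Two barriers that lie 1.0 kcal/mol or less apart count as too close to call; no structure is optimised anew for the other kind of energy: geometries and harmonic frequencies are those of B3LYP-D3(BJ)/def2-SVP; every barrier below is computed at B3LYP-D3(BJ)/def2-SVP in the gas phase; both members' barriers are counted from the reactant at its lowest located minimum; the free energies are for 298.15 K, each molecule taken as an ideal gas at 1 atm. In electronic energy the barrier is 12.5 kcal/mol for the 4-nitrophenyl member and 12.0 kcal/mol for the 4-methylphenyl member, a gap of 0.5 kcal/mol: too close to call. The 4-nitrophenyl member's barrier stands at 14.4 kcal/mol and the 4-methylphenyl member's at 12.7 kcal/mol in free energy: the 4-methylphenyl member has the lower barrier, by 1.7 kcal/mol. Between electronic energy and free energy the two barriers move by +1.9 kcal/mol (the 4-nitrophenyl member) and +0.7 kcal/mol (the 4-methylphenyl member); the gap between the two, counted as the 4-methylphenyl member's barrier less the 4-nitrophenyl member's, changes from -0.5 kcal/mol to -1.7 kcal/mol, by 1.2 kcal/mol. Among 117 counted pairs that 104 reactions of the class form, a barrier's move has a median size of 0.8 kcal/mol, a gap's move one of 0.4 kcal/mol, and eight of ten gaps move by no more than 1.2 kcal/mol; where the gap is called in electronic energy, in 58 pairs, the order holds in free energy in 43, turns in 1 and is too close to call in 14; this pair is one of those counted. With a further pair of the class in view, the estimate of the gap in free energy is the gap in electronic energy, to within 1.2 kcal/mol in eight cases of ten; the barriers themselves move at least twice as far: 0.8 kcal/mol in the median against 0.4 kcal/mol; these numbers leave aside how near the harmonic treatment comes to the truth. With 1.2 kcal/mol, the move of this pair's gap lies within the allowance of 1.2 kcal/mol; in electronic energy the two are too close to call; in free energy the 4-methylphenyl member has the lower barrier.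

How often such an estimate holds was counted on some computed cases of the class; for further cases it may hold less often.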